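`C[C@H]1O[C@H:6]1[C:8]#[N:9]`

Before trusting a barrier borrowed from other reactions, I want to know what this reaction changes. Two bonds are at stake: C6-N9 forms and C6-C8 breaks. Which other reactions change the same two bonds, and how closely does their record speak for this one?

The structures come before that. The reactant is `C[C@H]1O[C@H:6]1[C:8]#[N:9]`, a three-membered ring of two carbons and one oxygen; one ring carbon bears a methyl group, the other, C6, bears a cyano group through C8. The product is `C[C@H]1O[C@H:6]1[N+:9]#[C-:8]`. The ring, the methyl group and the oxygen are drawn the same on both sides. What differs is the end by which the two-atom unit is attached: C6 holds carbon C8 in the reactant and nitrogen N9 in the product, where N9 carries a formal positive charge and C8 a formal negative one. The triple bond between C8 and N9 is drawn on both sides. At the saddle point the reacting atoms C6, C8 and N9 form a ring of three atoms. Where along the path does that point lie? According to the calculation, this is a central transition state.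

How high is the climb? An energy needs its convention, and here what follows is electronic energy at ωB97M-V/def2-TZVP on geometries from B3LYP-D3(BJ)/def2-SVP in the gas phase wherever nothing else is named, with each barrier counted from the minimum at the reactant end of the path. For this reaction the computed path has a barrier of 55.8 kcal/mol in electronic energy above the minimum at the reactant end of the path at ωB97M-V/def2-TZVP//B3LYP-D3(BJ)/def2-SVP in the gas phase. And what lies at the other end? The product minimum corresponds to a reaction energy of 17.4 kcal/mol in electronic energy between the minima at the two ends of the path at ωB97M-V/def2-TZVP//B3LYP-D3(BJ)/def2-SVP in the gas phase.

Now the opening question returns. What defines the group of reactions to compare with, and over how many is it counted?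

The members of the class share this much: C6-N9 forms, and C6-C8 breaks, from one reactant molecule, in the data set of Grambow, Pattanaik and Green, computed anew at B3LYP-D3(BJ)/def2-SVP. Nothing else is shared by rule. The numbers of the class are counted over 49 of the reactions of this class from the data set of Grambow, Pattanaik and Green that we have computed anew, drawn by lot, each with a path of our own that joins its two ends.

What does that group offer as an anchor? The calculations over it yield a median barrier of the class of 58.4 kcal/mol in electronic energy above the minimum at the reactant end of the path. How wide is the upper side? There stands a 90th-percentile barrier of the class of 62.9 kcal/mol.

What does the card say when this reaction is kept out of the count? In that test, the class card's estimate of 58.4 kcal/mol for the barrier in electronic energy above the minimum at the reactant end of the path at ωB97M-V/def2-TZVP//B3LYP-D3(BJ)/def2-SVP in the gas phase, made without this reaction, came out 2.6 kcal/mol too high. How much trust does such an estimate earn across the group? The same test, repeated, leaves a mean absolute error of 6.3 kcal/mol for the card's own estimate of the barrier in electronic energy (the median of the other members), each member left out in turn, and for 45% of the members the left-out estimate lies within two kcal/mol of the calculated barrier.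

Energies are one thing; does the card also speak for geometry? The saddle points of the group have a median C6-N9 length of 1.85 Å at the transition states of the class and a median C6-C8 length of 1.80 Å, with a 90th-percentile C6-C8 length of 2.01 Å. Applied to the forming bond, the class card's estimate of 1.85 Å for C6-N9 at the transition state, made without this reaction, came out 0.02 Å too long. Applied to the breaking bond, the class card's estimate of 1.80 Å for C6-C8 at the transition state, made without this reaction, came out 0.05 Å too long. The optimised saddle point of this reaction itself has 1.83 Å for C6-N9 and 1.75 Å for C6-C8 at the transition state.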